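Start with the drawing, before you think about any energy. Here is the trifluoroacetyl member as a reaction: `O=C(C(F)(F)F)[C@@H:3]1[CH:2]=[CH:4][CH2:5][O:8][S@:1]1=O>>O=C(C(F)(F)F)/[CH:3]=[CH:2]/[CH:4]=[CH2:5].O=[S:1]=[O:8]`. You see a six-membered ring that holds S1 and O8, with a double bond between C2 and C4. Which group sits where? The trifluoroacetyl group stands on C3, the carbon bonded to S1. The other member, `COC[C@@H]1C=CCO[S@]1=O`, has a methoxymethyl group on that same carbon and is otherwise the same ring.

What has to happen? C3-S1 breaks and C5-O8 breaks, and sulfur dioxide leaves. C3-C2 rises to a double bond, C2-C4 drops to a single bond, and C4-C5 and S1-O8 each rise to a double bond. The varied group therefore sits directly on an atom that loses a bond.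

What would you expect from that? The forecaster reasoned that the methoxymethyl group would behave like a plain alkyl group, with no way to spread charge arriving on C3. It expected the carbonyl of the trifluoroacetyl group to conjugate with the new double bond. It reasoned that C3 would take on partial negative character, and that the trifluoroacetyl group would stabilize it. It judged that some of this help would reach the reactant as well and would blunt the effect. The forecaster concluded that the trifluoroacetyl member would have the lower barrier, and it guessed a figure for the gap.

Barriers are counted from the reactant at its lowest located minimum; unless something else is named they are given in electronic energy, in the gas phase, at ωB97M-V/def2-TZVP//B3LYP-D3(BJ)/def2-SVP. The blind forecast that the trifluoroacetyl member would have the lower barrier holds: the barrier in electronic energy above the reactant at its lowest located minimum at ωB97M-V/def2-TZVP//B3LYP-D3(BJ)/def2-SVP in the gas phase for the trifluoroacetyl member, 21.1 kcal/mol, is lower than that for the methoxymethyl member, 25.9 kcal/mol. On the size of that gap: the blind forecast of 3.0 kcal/mol for the gap by which the trifluoroacetyl member would lie below the other, both barriers taken in electronic energy above the reactant at its lowest located minimum at ωB97M-V/def2-TZVP//B3LYP-D3(BJ)/def2-SVP in the gas phase, came out 1.8 kcal/mol too small, which counts as a hit. What is the difference, counted from one member to the other? The barrier in electronic energy above the reactant at its lowest located minimum at ωB97M-V/def2-TZVP//B3LYP-D3(BJ)/def2-SVP in the gas phase of the trifluoroacetyl member lies 4.8 kcal/mol below that of the methoxymethyl member.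

Now you can look inside the two transition states. Bond orders are Wiberg bond orders in the IAO basis and charges are IAO charges, at B3LYP-D3(BJ)/def2-SVP. The varied group stands on C3. The bond to ask about is C3-S1. Set the two members side by side: C3-S1 at the transition state of the trifluoroacetyl member, 2.50 Å, is longer than that bond at the transition state of the methoxymethyl member, 2.32 Å. And the other bond that breaks? Here C5-O8 at the transition state of the trifluoroacetyl member, 1.88 Å, is shorter than that bond at the transition state of the methoxymethyl member, 1.95 Å.

Next, the atoms at those bonds. On the carbon that carries the group, the charge on C3 at the transition state of the methoxymethyl member, -0.19 e, is more positive than that at the transition state of the trifluoroacetyl member, -0.27 e. On the oxygen that departs with sulfur, the charge on O8 at the transition state of the methoxymethyl member, -0.66 e, is more negative than that at the transition state of the trifluoroacetyl member, -0.63 e. Where do the saddle points lie on the path? The transition state is central in both members.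

Where does the step end? Each member ends as an open-chain diene and sulfur dioxide, and the reaction energy in electronic energy between the separate, relaxed molecules of the two sides at ωB97M-V/def2-TZVP//B3LYP-D3(BJ)/def2-SVP in the gas phase for the methoxymethyl member, 8.7 kcal/mol, is higher than that for the trifluoroacetyl member, 1.0 kcal/mol. Now look at the barriers once more: the barrier in electronic energy above the reactant at its lowest located minimum at B3LYP-D3(BJ)/def2-SVP in the gas phase for the trifluoroacetyl member, 14.1 kcal/mol, is lower than that for the methoxymethyl member, 20.7 kcal/mol.

Does the C3-S1 distance go along with the barrier here?

In this pair the lower barrier in electronic energy above the reactant at its lowest located minimum at ωB97M-V/def2-TZVP//B3LYP-D3(BJ)/def2-SVP in the gas phase goes with the longer C3-S1 distance at the transition state.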